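`C/[N+:1]([CH2-:6])=[CH:9]/[C:5](C)=O.FC(F)(F)[CH:8]=[CH2:10]>>C[N:1]1[CH2:6][C@H:8](C(F)(F)F)[CH2:10][C@H:9]1[C:5](C)=O`

`C/[N+:1]([CH2-:6])=[CH:9]/[C:5](C)=[O:3].N#CC[CH:8]=[CH2:10]>>C[N:1]1[CH2:6][C@@H:8](CC#N)[CH2:10][C@@H:9]1[C:5](C)=[O:3]`

The two reactions shown share their class: either one, taken from left to right as drawn, is a 1,3-dipolar cycloaddition of an azomethine ylide to an alkene.

The single change between the two reactions is the group on C8: a trifluoromethyl group in the trifluoromethyl member, a cyanomethyl group in the cyanomethyl member. In each member the left-hand side holds two molecules, the azomethine ylide and an alkene. In the ylide, N1 carries a positive charge and a methyl group, C6 is a methylene end with a negative charge, and N1 is doubly bonded to C9, which bears an acetyl group through C5. In the alkene, C8 and C10 are joined by a double bond. The right-hand side of each member is one uncharged molecule with a five-membered ring that holds one nitrogen atom. For both members, C9-C10 and C6-C8 form, and these two new bonds close the ring through N1. No bond is lost outright: C10-C8 drops to a single bond, N1 and C9 end up joined by a single bond, and the formal charges are gone. On each side the changed group sits directly on C8, an atom whose bonds change. In the trifluoromethyl member, one carbon bonded to C8 carries the three fluorine atoms; in the cyanomethyl member, a methylene carbon stands between C8 and the cyano group.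

The four numbers rest on the structures optimised in the gas phase; which member has the lower, that is the more negative, reaction energy is said only for differences above 1.0 kcal/mol; a reaction energy is, for both members, the difference between the separate, relaxed molecules of the two sides, left-hand side subtracted from right-hand side; what is compared throughout is the electronic reaction energy at B3LYP-D3(BJ)/def2-SVP.

For the reaction energy in the gas phase the calculation returns -54.0 kcal/mol for the trifluoromethyl member and -51.8 kcal/mol for the cyanomethyl member: a difference of 2.2 kcal/mol, and the trifluoromethyl member lies lower.

In a conductor-like polarizable continuum model of toluene the trifluoromethyl member shows a reaction energy of -51.5 kcal/mol, the cyanomethyl member one of -49.5 kcal/mol; the two differ by 2.0 kcal/mol, with the trifluoromethyl member the lower.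

Subtracting the trifluoromethyl member's reaction energy from the cyanomethyl member's gives the energy of a formal exchange: the cyanomethyl member's reaction forwards, the trifluoromethyl member's backwards.

From the gas phase to the conductor-like model of toluene, +2.5 kcal/mol is the shift of the trifluoromethyl member's reaction energy and +2.3 kcal/mol that of the cyanomethyl member's; with its sign, the difference is +2.2 kcal/mol before and +2.0 kcal/mol after the change, 0.2 kcal/mol apart.

The count for this class covers 381 pairs built from 354 reactions: by size, reaction energies shift by 2.3 kcal/mol in the median and differences change by 0.3 kcal/mol; eight in ten differences change by no more than 0.5 kcal/mol; a lower member can be named in the gas phase in 298 pairs: in the conductor-like model of toluene the same member is lower in 288, the other in none, and the call is too close in 10; this pair was itself counted.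

On a further pair from this class, estimate the difference in the conductor-like model of toluene by the one in the gas phase; eight times out of ten the two lie within 0.5 kcal/mol; the ranking is kept in 288 of 298 ranked pairs; one reaction energy alone shifts by 2.3 kcal/mol in the median, at least double the 0.3 kcal/mol of a difference; the accuracy of the continuum model is not what these counts test.

For this pair the rule is off by 0.2 kcal/mol, a miss within the 0.5 kcal/mol that covers eight pairs in ten; the trifluoromethyl member stays the lower member, in the gas phase and in the conductor-like model of toluene.

How often such an estimate holds was counted on some computed cases of the class; for further cases it may hold less often.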